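Step for today: `CC[C:7](/[CH:2]=[CH:3]\C)=[O:9].C[CH:4]=[CH2:5]>>CC[C:7]1=[CH:2][C@@H:3](C)[C@H:4](C)[CH2:5][O:9]1`. C7 is the carbonyl carbon and carries an ethyl group, with O9 as its oxygen. C2 carries a single hydrogen, and C3 carries a methyl group. On the other molecule, C4 carries a methyl group and C5 is a methylene end. As drawn, C3-C4 forms and O9-C5 forms. C2-C7 rises to a double bond, while C3-C2, C7-O9 and C4-C5 each drop to a single bond. The product `CCC1=C[C@@H](C)[C@H](C)CO1` holds a six-membered ring with one oxygen in it.

The step drawn here, read from left to right, is a hetero-Diels-Alder reaction of a heterodiene with an alkene.

The forecaster reasoned that electrons should flow from propene into the enone. It argued that the new bond between two substituted carbons would carry a cost. It reasoned that the methyl group on propene would help just a little because alkyl groups are weak donors. The forecaster concluded that the barrier should lie somewhat above that of an unsubstituted enone with ethylene. For the reaction energy, the forecaster reasoned that two pi bonds would be traded for two sigma bonds. It expected the new carbon-oxygen sigma bond to recover just part of the strong carbonyl pi bond, so the step should be clearly downhill but short of an all-carbon cycloaddition.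

Time for the barrier itself. Energies are given in electronic energy at ωB97M-V/def2-TZVP//B3LYP-D3(BJ)/def2-SVP in the gas phase and a barrier is counted from the separated molecules, unless something else is named. The transition state is endo, and its reacting atoms form a ring of six atoms. The calculation puts this saddle point at a barrier of 29.7 kcal/mol above the separated molecules, in electronic energy at ωB97M-V/def2-TZVP//B3LYP-D3(BJ)/def2-SVP in the gas phase. The blind forecast of 29.0 kcal/mol for the barrier in electronic energy above the separated molecules at ωB97M-V/def2-TZVP//B3LYP-D3(BJ)/def2-SVP in the gas phase proved 0.7 kcal/mol too low, which counts as a hit.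

Next, the kind of energy. Adding zero-point energy gives a barrier of 31.9 kcal/mol above the separated molecules, in electronic energy with zero-point energy at ωB97M-V/def2-TZVP//B3LYP-D3(BJ)/def2-SVP in the gas phase. The enthalpy of activation is the enthalpy difference between the saddle point and the starting molecules, which adds the zero-point and thermal terms to the electronic energy. Here the climb comes out as a barrier of 30.7 kcal/mol above the separated molecules, in enthalpy at ωB97M-V/def2-TZVP//B3LYP-D3(BJ)/def2-SVP in the gas phase. Free energy brings a barrier of 45.6 kcal/mol above the separated molecules, in free energy (harmonic, 1 atm) at ωB97M-V/def2-TZVP//B3LYP-D3(BJ)/def2-SVP in the gas phase. Treating the low modes after Grimme gives a barrier of 45.5 kcal/mol above the separated molecules, in free energy (low modes after Grimme, 1 atm) at ωB97M-V/def2-TZVP//B3LYP-D3(BJ)/def2-SVP in the gas phase. The change of standard state gives a barrier of 43.7 kcal/mol above the separated molecules, in free energy (harmonic, 1 M) at ωB97M-V/def2-TZVP//B3LYP-D3(BJ)/def2-SVP in the gas phase. Both changes at once give a barrier of 43.6 kcal/mol above the separated molecules, in free energy (low modes after Grimme, 1 M) at ωB97M-V/def2-TZVP//B3LYP-D3(BJ)/def2-SVP in the gas phase.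

Now the starting point of the count. The same saddle point also stands at a barrier of 33.2 kcal/mol above the complex of the two partners, in electronic energy at ωB97M-V/def2-TZVP//B3LYP-D3(BJ)/def2-SVP in the gas phase. Free energy from that zero gives a barrier of 38.8 kcal/mol above the complex of the two partners, in free energy (harmonic, 1 atm) at ωB97M-V/def2-TZVP//B3LYP-D3(BJ)/def2-SVP in the gas phase. The gap between the two zeros is worth noting for the geometry calculation as well. Counted from the complex of the two partners the barrier in electronic energy at B3LYP-D3(BJ)/def2-SVP in the gas phase is 4.7 kcal/mol higher than counted from the separated molecules. The depth of the complex is no sharp number here: in a double-zeta basis close partners borrow each other's basis functions, and that lowers both the complex and the transition state by a few kcal/mol against the separated molecules.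

Last, where the step leads. The path ends with a -23.0 kcal/mol reaction energy between the minima at the two ends of the path, in electronic energy at B3LYP-D3(BJ)/def2-SVP in the gas phase. The step also shows a -25.1 kcal/mol reaction energy between the minima at the two ends of the path, in electronic energy at ωB97M-V/def2-TZVP//B3LYP-D3(BJ)/def2-SVP in the gas phase. The calculation adds a -28.9 kcal/mol reaction energy between the separate, relaxed molecules of the two sides, in electronic energy at ωB97M-V/def2-TZVP//B3LYP-D3(BJ)/def2-SVP in the gas phase. As for this last quantity, the blind forecast of -20.0 kcal/mol for the reaction energy in electronic energy between the separate, relaxed molecules of the two sides at ωB97M-V/def2-TZVP//B3LYP-D3(BJ)/def2-SVP in the gas phase proved 8.9 kcal/mol too high.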